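`CO[C:7]1=[CH:3]CCC[C@@H:5]1[N:8]=[N+:9]=[N-:4]`

A: N4-C3 has to form and N8-C5 has to break in `CO[C:7]1=[CH:3]CCC[C@@H:5]1[N:8]=[N+:9]=[N-:4]>>CO[C:7]1=[CH:5]CCC[C@H:3]1[N:4]=[N+:9]=[N-:8]`.

B: Take me through the atoms. What carries what on the left?

A: The ring has six carbons. C5 carries the azide through N8, N9 is the middle atom of the azide, and N4 is its free end. C7 carries the methoxy group and is joined to C5 on one side and to C3 on the other. C7-C3 is the ring double bond.

B: And on the right?

A: The azide stands on C3 through N4, and N8 is now the free end. C7-C3 drops to a single bond and C5-C7 rises to a double bond. The methoxy group stays on C7.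

B: The step drawn here, read from left to right, is a [3,3]-sigmatropic shift of an allylic azide (Winstein rearrangement). The two sides of this step are mirror images of one molecule, which a drawing without stereo marks does not show: the step is degenerate.

A: The saddle point and the minima on both sides were optimised at B3LYP-D3(BJ)/def2-SVP. Every other level enters as a single point on those structures.

B: Start with the level of the optimisation, then. How high is the saddle point, and what separates the two sides?

A: For the heights, barriers are counted from the reactant at its lowest located minimum; unless something else is named they are given in electronic energy, in the gas phase, at B3LYP-D3(BJ)/def2-SVP. The step costs a 28.8 kcal/mol barrier in electronic energy above the reactant at its lowest located minimum at B3LYP-D3(BJ)/def2-SVP in the gas phase. Between its two sides stands a reaction energy in electronic energy between the separate, relaxed molecules of the two sides at B3LYP-D3(BJ)/def2-SVP in the gas phase that comes to 0.0 kcal/mol.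

B: That is one level. I want the others one at a time, and for each of them the barrier, the reaction energy and the shift against the level of the optimisation. Take the change of basis set first. What comes from B3LYP-D3(BJ)/6-31G(d)?

A: On those geometries the step costs a 25.2 kcal/mol barrier in electronic energy above the reactant at its lowest located minimum at B3LYP-D3(BJ)/6-31G(d)//B3LYP-D3(BJ)/def2-SVP in the gas phase. Its two sides are separated by a reaction energy in electronic energy between the separate, relaxed molecules of the two sides at B3LYP-D3(BJ)/6-31G(d)//B3LYP-D3(BJ)/def2-SVP in the gas phase that comes to 0.0 kcal/mol. Set against B3LYP-D3(BJ)/def2-SVP, B3LYP-D3(BJ)/6-31G(d)//B3LYP-D3(BJ)/def2-SVP lowers the barrier, counted from the reactant at its lowest located minimum, by 3.6 kcal/mol, both in electronic energy in the gas phase.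

B: Now keep that basis set and change the functional. What does M06-2X/6-31G(d) say about this saddle point?

A: Here the step costs a 32.3 kcal/mol barrier in electronic energy above the reactant at its lowest located minimum at M06-2X/6-31G(d)//B3LYP-D3(BJ)/def2-SVP in the gas phase. For the two sides the calculation has a reaction energy in electronic energy between the separate, relaxed molecules of the two sides at M06-2X/6-31G(d)//B3LYP-D3(BJ)/def2-SVP in the gas phase that comes to 0.0 kcal/mol. Set against B3LYP-D3(BJ)/def2-SVP, M06-2X/6-31G(d)//B3LYP-D3(BJ)/def2-SVP raises the barrier, counted from the reactant at its lowest located minimum, by 3.5 kcal/mol, both in electronic energy in the gas phase.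

B: One level remains, with the basis set that carries diffuse functions. What is the barrier at M06-2X/6-311+G(d,p), and how large is its shift?

A: On the same geometries the step costs a 32.4 kcal/mol barrier in electronic energy above the reactant at its lowest located minimum at M06-2X/6-311+G(d,p)//B3LYP-D3(BJ)/def2-SVP in the gas phase. The two sides stand apart by a reaction energy in electronic energy between the separate, relaxed molecules of the two sides at M06-2X/6-311+G(d,p)//B3LYP-D3(BJ)/def2-SVP in the gas phase that comes to 0.0 kcal/mol. Set against B3LYP-D3(BJ)/def2-SVP, M06-2X/6-311+G(d,p)//B3LYP-D3(BJ)/def2-SVP raises the barrier, counted from the reactant at its lowest located minimum, by 3.6 kcal/mol, both in electronic energy in the gas phase.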